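In `O=[N+]([O-])c1cccc(C[C:9][Cl:5])c1`, C9 carries two groups: the chlorine Cl5 and a methylene group joined to a benzene ring, and that ring has a nitro group meta to the side chain. In `C[SiH3:3]`, methylsilane, Si3 carries a methyl group and three hydrogens, one of them named H3. The right-hand side is one molecule, `C[SiH2:3][C@@H:9](Cc1cccc([N+](=O)[O-])c1)[Cl:5]`. As drawn, from left to right, this step is an insertion of a singlet carbene into the Si-H bond of a hydrosilane.

On the left, C9 is bonded to two atoms, Cl5 and the methylene carbon, and it carries no hydrogen. Two bonds are new on the product side, C9-Si3 and C9-H3, and one is gone, Si3-H3. H3 passes from Si3 to C9, which leaves the silicon and that hydrogen as neighbours on one carbon. Si3 has two hydrogens in the product, beside its methyl group and C9. The two starting molecules have become a single chain running from the methyl group through Si3 and C9 to the methylene carbon and the ring. C9 in the product bears four different groups, which makes it a stereocentre, and the drawing gives it as one mirror-image form.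

Electronic energies in the gas phase are used throughout; reaction energies are differences between the separate, relaxed molecules of the two sides; both levels are run on one set of geometries, from B3LYP-D3(BJ)/def2-SVP. From B3LYP-D3(BJ)/def2-SVP to B3LYP-D3(BJ)/def2-TZVP this step's reaction energy goes from -93.9 kcal/mol to -89.9 kcal/mol: the reaction energy shifts by +4.0 kcal/mol. For this class (39 counted steps), the shift has a median of +4.1 kcal/mol, eight of ten from +3.0 kcal/mol to +4.9 kcal/mol; this step, one of those counted, lies inside that span. On a further step of the class, the reaction energy at B3LYP-D3(BJ)/def2-TZVP is estimated as the one at B3LYP-D3(BJ)/def2-SVP plus 4.1 kcal/mol, with a margin of 1.1 kcal/mol (how far that span reaches from its median); it is the shift's spread that the margin measures: how near either level comes to the true value is another matter. For this step the rule yields -93.9 kcal/mol plus 4.1 kcal/mol, that is -89.8 kcal/mol; the calculation at B3LYP-D3(BJ)/def2-TZVP has -89.9 kcal/mol, 0.1 kcal/mol away, inside the margin.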